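What has to change in the bonds of this reaction: `CC[N+:2](=[CH2:1])[O-:4].C[C:9](C(F)(F)F)=[CH2:5]>>CC[N:2]1[CH2:1][C@:9](C)(C(F)(F)F)[CH2:5][O:4]1`?

Two bonds have to be made, C1-C9 and O4-C5, and two double bonds give up their second bond: C1-N2 drops to a single bond and C9-C5 drops to a single bond. The step drawn here, read from left to right, is a 1,3-dipolar cycloaddition of a nitrone to an alkene.

The nitrone `[CH2:1]=[N+:2]([O-:4])CC` has its methylene end, C1, double-bonded to N2. N2 bears the ethyl group and a formal positive charge, and O4, singly bonded to N2, bears a formal negative charge. The alkene `[CH2:5]=[C:9](C)C(F)(F)F` has a methylene end of its own, C5, and at the other end of its double bond stands C9, which bears a methyl group and a trifluoromethyl group. In the product `CC[N:2]1[CH2:1][C@:9](C)(C(F)(F)F)[CH2:5][O:4]1`, a five-membered ring runs from N2 through C1, C9, C5 and O4 back to N2, neither N2 nor O4 bears a formal charge, and C9 is drawn as a stereocentre.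

Every barrier is taken from the separated molecules; a solvent model enters by single points alone, on the geometries optimised in the gas phase; every barrier here is an electronic energy at B3LYP-D3(BJ)/def2-SVP. The transition state computed for this step is the endo one; the exo one lies lower in energy. Endo and exo go by the alkene's methyl group here, and not by its trifluoromethyl group. In the gas phase this step's barrier is 6.4 kcal/mol; in a conductor-like polarizable continuum model of acetonitrile it is 9.0 kcal/mol, a shift of +2.6 kcal/mol with the change of medium. Looking at all 489 counted steps of this class, the same change of medium shifts the barrier by +3.0 kcal/mol in the median, and by +1.6 kcal/mol to +4.4 kcal/mol in eight of ten; this step, itself counted, lies within that span. Should a further step of the class come up, its barrier in the gas phase plus 3.0 kcal/mol stands for the one in the conductor-like model of acetonitrile; the margin on that is 1.4 kcal/mol, the span's greatest distance from the median; the margin is as wide as the shift scatters in the class and says nothing of a model's accuracy. On the present step 6.4 kcal/mol plus 3.0 kcal/mol comes out at 9.4 kcal/mol; computed in the conductor-like model of acetonitrile, the barrier is 9.0 kcal/mol, and that leaves 0.4 kcal/mol, inside the margin; without the 3.0 kcal/mol of the rule the gap is 2.6 kcal/mol.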